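In `O=C[C:9]([CH:3]=[CH2:8])=[CH2:1].Fc1ccc(C[CH:2]=[O:5])cc1>>O=C[C:9]1=[CH:3][CH2:8][C@@H:2](Cc2ccc(F)cc2)[O:5][CH2:1]1` two bonds have to be made, C8-C2 and C1-O5. Around them the drawn structures rearrange: C2-O5 drops to a single bond, C8-C3 drops to a single bond, C9-C1 drops to a single bond, and C3-C9 rises to a double bond. The product is a six-membered ring holding O5, C1, C9, C3, C8 and C2.

The case compares two dienes, the formyl member `[CH2:8]=[CH:3][C:9](=[CH2:1])C=O` and the fluoro member `[CH2:8]=[CH:3][C:9](=[CH2:1])F`, each meeting the same aldehyde `[O:5]=[CH:2]Cc1ccc(F)cc1`. The one change is the group on C9. C9 gains neither of the new bonds, yet it is bonded directly to C1, the atom that takes up O5. C8, the other diene terminus, lies beyond C3. Two questions stand open. What does the exchange of groups do to the barrier? And which of the new bonds, C1-O5 or C8-C2, differs between the two transition states?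

Unless something else is named, an energy here is an electronic energy at ωB97M-V/def2-TZVP on geometries from B3LYP-D3(BJ)/def2-SVP in the gas phase and a barrier is counted from the separated molecules. Across the pair, the calculation finds that from the fluoro member to the formyl member the barrier in electronic energy above the separated molecules at ωB97M-V/def2-TZVP//B3LYP-D3(BJ)/def2-SVP in the gas phase goes down by 7.3 kcal/mol, from 28.2 kcal/mol to 20.9 kcal/mol.

Each transition state holds the reacting atoms in a ring of six atoms, and each is exo. Bond orders are Wiberg bond orders in the IAO basis, at B3LYP-D3(BJ)/def2-SVP. In position along the path, the transition state is central in both members.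

C1 is bonded directly to C9. The next question therefore concerns C1-O5: what length does it have at the saddle point? In the optimised structures, C1-O5 at the transition state of the formyl member, 1.96 Å, is shorter than that bond at the transition state of the fluoro member, 2.05 Å. How far has that bond come in bond order? Here the share of its change in bond order that C1-O5 has made at the transition state of the fluoro member, 37%, and that at the transition state of the formyl member, 40%, are about the same.

C8-C2 closes at the other end of the diene. What does the same pair of measures give for it? The computed geometries have C8-C2 at the transition state of the formyl member, 2.11 Å, is longer than that bond at the transition state of the fluoro member, 2.03 Å. In bond order, the share of its change in bond order that C8-C2 has made at the transition state of the formyl member, 43%, is smaller than that at the transition state of the fluoro member, 49%. Within a single member, at the transition state of the formyl member, C8-C2 and C1-O5 are about equally far along.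

Where does the step end? In the computed energies, the reaction energy in electronic energy between the separate, relaxed molecules of the two sides at ωB97M-V/def2-TZVP//B3LYP-D3(BJ)/def2-SVP in the gas phase for the formyl member, -32.4 kcal/mol, is lower than that for the fluoro member, -26.8 kcal/mol. The method used for the geometries gives barriers of its own as well: the barrier in electronic energy above the separated molecules at B3LYP-D3(BJ)/def2-SVP in the gas phase for the fluoro member, 21.8 kcal/mol, is higher than that for the formyl member, 14.9 kcal/mol.

Does the barrier in this pair go along with the C1-O5 distance at the transition state?

In this pair the lower barrier in electronic energy above the separated molecules at ωB97M-V/def2-TZVP//B3LYP-D3(BJ)/def2-SVP in the gas phase goes with the shorter C1-O5 distance at the transition state.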